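In `CC1(C#N)C[C:9](=[O+:2][O-:4])C1>>CC1(C#N)C[C:9]2(C1)[O:2][O:4]2`, the reacting carbon C9 is a member of a four-membered carbocycle; its two ring neighbours are methylene groups, and the ring carbon across from C9 bears a methyl group and a cyano group. The step drawn here, read from left to right, is a closure of a carbonyl oxide to a dioxirane. In the reactant, C9 carries a double bond to O2, which bears a formal positive charge, and O2 is singly bonded to the terminal O4, which bears a formal negative charge. One new bond forms, C9-O4, and C9-O2 drops to a single bond. The product has a new three-membered ring of C9, O2 and O4, joined in spiro fashion to the four-membered carbocycle at C9, and both oxygens are formally neutral. Measured from the reactant at its lowest located minimum, the two barriers share one level, B3LYP-D3(BJ)/def2-SVP in the gas phase, which also gave geometries and harmonic frequencies; in this class one molecule passes through the saddle point. At absolute zero the vibrations still hold energy, the zero-point energy; its change up to the saddle point corrects the electronic barrier. In electronic energy the barrier is 20.1 kcal/mol, with zero-point energy 19.0 kcal/mol: this step's correction comes to -1.1 kcal/mol. Counted over 32 of the class's steps, the correction has a median of -0.9 kcal/mol; the middle four fifths reach from -1.4 kcal/mol to -0.7 kcal/mol; the step told here lies inside that range. With only the electronic barrier of a further step in hand: take off 0.9 kcal/mol, keep 0.5 kcal/mol as margin; at least four of five counted steps lay inside. Checked on this step itself: 19.2 kcal/mol from the rule, 19.0 kcal/mol from the calculation, a distance of 0.2 kcal/mol, inside the margin.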